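How high is the barrier in this step, and how far uphill does it end? An answer starts from the drawing, which sets a ruthenium pincer hydride beside a fluorinated ketone: `CC(=O)OC1=C(F)[C@@H]([C:1](C)=[O:5])[C@@H]2CO[C@H]1O2.[RuH2:4]<-1<-2(<-[P](C(C)C)(C(C)C)CC[NH:3]2CC[P]1(C(C)C)C(C)C)<-[C-]#[O+]>>CC(=O)OC1=C(F)[C@@H]([C@@H:1](C)[O-:5])[C@@H]2CO[C@H]1O2.[RuH+:4]<-1<-2(<-[C-]#[O+])<-[P](C(C)C)(CC[NH:3]1CC[P]2(C(C)C)C(C)C)C(C)C`. What happens here is the shift of a hydride from a pincer complex of ruthenium to a carbonyl group, as far as the ion pair. The two molecules form a single complex at the start. Coordinates and energies rest on OrbMol v2, which is a neural network potential. The ligands on Ru4 at the start include carbon monoxide and an amine pincer with two diisopropylphosphino arms. Ru4 also holds H4 and another hydride, and N3 of the pincer carries H3. C1 of the ketone holds O5 and a methyl group and is bonded to a ring carbon; that ring bears fluorine and an acetate group on an alkene, and it contains an acetal. As the drawing has it, C1-H4 forms, and Ru4-H4 breaks.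

The forecaster saw the structures, the type of step, the method and a remark on the start, but no number. The forecaster reasoned that H4 sat opposite the other hydride, whose strong push weakened Ru4-H4 and made H4 ready to leave. It judged that the phosphine arms and the amine kept the metal hydridic, although the carbon monoxide took some electron density away. It reasoned that the fluorine, the acetate-bearing alkene and the acetal oxygens made C1 fairly electrophilic by withdrawing electrons, while the crowded ring carbon and the isopropyl groups hindered its approach. The forecaster took H3 on N3 as the decisive feature and expected it to hydrogen bond to O5 as charge built there, with the transfer running outside the inner sphere of the metal. It judged that separating charge in the gas phase was costly, but that this contact held the alkoxide tightly against the cationic metal fragment and left the ion pair only moderately uphill. It expected a somewhat late saddle point and a modest barrier, with C1-H4 still long there and Ru4-H4 stretched.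

The calculation gives the geometry first. C1-H4 is 1.66 Å at the top of the barrier. On C1-H4 at the transition state the forecaster named 1.55 Å, which is 0.11 Å too short. At the top of the barrier Ru4-H4 measures 1.78 Å. The guess for Ru4-H4 in the transition state, 1.87 Å, was 0.09 Å too long. At the top of the barrier O5···H3 comes to 1.92 Å, and at the top of the barrier N3-H3 reads 1.03 Å. No bond lengths are given for the start and the end, as too few were checked. In the final form C1 holds the former H4 and O5 as an alkoxide, and the ruthenium fragment carries the positive charge. Though it is not drawn, at the end H4 is still held by Ru4 as well. At the end H3 is still on N3 and holds O5, and the two ions lie together as a pair.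

The energies remain. OrbMol v2 was fitted to ωB97M-V/def2-TZVPD, and a small network trained at that level on similar steps corrected its electronic energies. The electronic energies include no zero-point energy, and a hydrogen moves in this step. Counting starts at the starting minimum, with gas-phase electronic energy. The answer to the opening question is a barrier of 8.7 kcal/mol. A single arrangement and conformer of the partners was followed, and a lower one is not ruled out. For the barrier the forecast came to 11.0 kcal/mol, 2.3 kcal/mol too high. Counted from the start, the final form is 3.3 kcal/mol higher, which leaves an activation barrier of 5.4 kcal/mol for the way back. For the end minus the start the forecast stood at 6.0 kcal/mol, 2.7 kcal/mol too high.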